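The step is drawn as `[Pd+:1](<-[P:2](C)(C)C)(<-[OH:4][B-:5]([c:8]1ccc(cc1)F)([OH:3])O)[c:6]1cc2c(cc[nH]c2=O)cc1[NH:7]C([C@H]1[C@H](c2cc(CC)ccc2)CNC1)=O>>[Pd:1](<-[P:2](C)(C)C)(<-[OH:4][B:5](O)[OH:3])([c:6]1c(cc2cc[nH]c(c2c1)=O)[NH:7]C([C@H]1[C@H](c2cccc(c2)CC)CNC1)=O)[c:8]1ccc(F)cc1`. At the far end of the structure, an ethyl group sits on a benzene ring, meta to the bond that joins this ring to a saturated five-membered ring. That ring holds a secondary amine nitrogen and two adjacent stereocentres, the aryl-bearing carbon and the carbon bearing an amide carbonyl. The amide nitrogen carries H7 and leads onto a fused bicycle, in which a benzene ring shares an edge with a six-membered lactam ring. One aromatic carbon ortho to the amide nitrogen is C6, and the bond Pd1-C6 brings the walk to the metal.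

Pd1 carries a formal positive charge and holds C6, P2 and O4. The phosphine is trimethylphosphine, bound through P2. O4 belongs to a borate with a formal negative charge: B5 carries O3, O4, a third hydroxyl oxygen and C8 of a para-fluorophenyl ring. What happens here is an aryl transfer from boron to palladium (a transmetalation). C8 already touches Pd1 at the start, though the drawing shows no bond between the two. Both geometries and energies were obtained with the neural network potential OrbMol v2.

The drawing leaves several questions open. How far does C8 travel on its way from B5 to Pd1? How does the geometry at B5 open as the aryl group departs? Which groups stand opposite each other around Pd1? Does H7 stay near O3?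

The bond Pd1-C8 is completed, and C8-B5 is lost. Pd1-C8 runs from 2.33 Å in the form it leaves to 2.13 Å at the saddle point and to 2.06 Å in the form it reaches. C8-B5 runs from 1.65 Å in the form it leaves to 2.05 Å at the saddle. The total of the angles between the oxygens at B5 goes from 329° in the form it leaves to 345° in the transition state and to 360° in the form it reaches. B5-O4 goes from 1.55 Å through 1.48 Å at the saddle point to 1.40 Å. Around Pd1, C8 faces P2 and O4 faces C6 in the transition state. The angle P2-Pd1-C8 is 173° at the transition state and 174° in the form it reaches. Pd1-P2 moves from 2.23 Å in the form it leaves to 2.30 Å at the saddle and to 2.37 Å in the form it reaches. Pd1-O4 runs from 2.15 Å in the form it leaves to 2.17 Å at the saddle point. The distance H7···O3 is 2.2 Å in the form it leaves, 2.2 Å at the saddle and 5.0 Å in the form it reaches.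

In the end drawing, both formal charges are gone, Pd1 holds P2, O4, C6 and C8, and B5 carries three oxygens, with O4 still attached to the metal.

The potential approximates ωB97M-V with def2-TZVPD. The energies complete the walk. Gas-phase electronic energy is meant, counted from the starting minimum. The step demands a climb of 12.6 kcal/mol to the saddle point. A single initial conformer lies behind the barrier. The final form faces a barrier of 15.4 kcal/mol for the way back. The end lies 2.8 kcal/mol below the start. No further arrangement of the groups round palladium was computed.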